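The pentafluorophenyl member: `Fc1c(F)c(F)c([C@@H:9]2[CH:1]=[CH:8][CH2:6]2)c(F)c1F>>Fc1c(F)c(F)c(/[CH:9]=[CH:1]/[CH:8]=[CH2:6])c(F)c1F`. The trifluoroacetyl member: `O=C(C(F)(F)F)[C@H:9]1[CH:1]=[CH:8][CH2:6]1>>O=C(C(F)(F)F)/[CH:9]=[CH:1]/[CH:8]=[CH2:6]`.

The two reactions drawn here belong to one class: read from left to right, each is an electrocyclic ring opening of a cyclobutene.

One change between the two structures: the group on C9. The pentafluorophenyl member has a benzene ring there, joined through one ring carbon, with a fluorine atom on each of the other five ring carbons. The trifluoroacetyl member has a carbonyl carbon there, bearing the oxygen and a trifluoromethyl group. The rest is drawn alike. Each reactant is a cyclobutene, with C9, C1, C8 and C6 as its four ring atoms and the ring's double bond between C1 and C8. C9 carries one hydrogen plus the group, C1 and C8 carry one hydrogen each, and C6 carries two hydrogens.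

Now the bonds, the same for both members. C9-C6 breaks, and the ring opens there. C1-C8 drops to a single bond. C9-C1 rises to a double bond. C8-C6 rises to a double bond.

Keep straight where the group stands: directly on C9, a reacting atom that loses a bond, and C6, the other end of that breaking bond, bears hydrogens alone.

The products are open-chain butadienes, with C9, C1, C8 and C6 in a row. C6 is a methylene end, and the group sits at the other end on C9, drawn trans across C9-C1.

The numbers compared are electronic energies at B3LYP-D3(BJ)/def2-SVP; the two barriers have the same kind of zero: the reactant at its lowest located minimum; no structure is optimised anew in the solvent model: the geometries are the gas-phase ones; gaps of 1.0 kcal/mol or less are left uncalled.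

In the gas phase the calculation gives 28.2 kcal/mol for the pentafluorophenyl member and 30.2 kcal/mol for the trifluoroacetyl member: the two lie 2.0 kcal/mol apart, and the pentafluorophenyl member has the lower barrier.

For the pentafluorophenyl member the barrier in a conductor-like polarizable continuum model of toluene is 28.3 kcal/mol, for the trifluoroacetyl member it is 29.6 kcal/mol; the pentafluorophenyl member's is the lower by 1.3 kcal/mol.

With the change of medium the pentafluorophenyl member's barrier moves by +0.1 kcal/mol and the trifluoroacetyl member's by -0.6 kcal/mol; the gap, the trifluoroacetyl member's barrier less the pentafluorophenyl member's, goes from +2.0 kcal/mol to +1.3 kcal/mol: a move of 0.7 kcal/mol.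

Across 177 counted pairs of 120 reactions in this class, the median size of a barrier's move is 0.1 kcal/mol, that of a gap's move 0.1 kcal/mol; 0.2 kcal/mol or less is the move of eight gaps in ten; among the 110 pairs with a called gap in the gas phase the order is the same in the conductor-like model of toluene for 108, the other way round for none and too close to call for 2; this pair is one of those counted.

Should a further pair of this class come up, the gap in the gas phase stands for the gap in the conductor-like model of toluene, give or take 0.2 kcal/mol in eight cases of ten; a single barrier moves no further here than a gap: 0.1 kcal/mol in the median against 0.1 kcal/mol; none of these numbers says how accurate the continuum model is.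

This pair's gap moves by 0.7 kcal/mol, beyond the allowance of 0.2 kcal/mol; and the order stands: the lower barrier is the pentafluorophenyl member's in the gas phase and in the conductor-like model of toluene.

How often such an estimate holds was counted on some computed cases of the class; for further cases it may hold less often.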